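`CC(=O)N(C)c1cc[c:8]([N:1]=[N+:3]=[N-:6])[n:4]c1>>CC(=O)N(C)c1cc[c:8]2[n:1][n:3][n:6][n:4]2c1`

`c1coc(-c2cc[c:8]([N:1]=[N+:3]=[N-:6])[n:4]c2)n1>>c1coc(-c2cc[c:8]3[n:1][n:3][n:6][n:4]3c2)n1`

Read from left to right, both reactions drawn here are of one class: each is an azide-tetrazole ring closure.

The acetyl(methyl)amino member and the oxazol-2-yl member differ in one group and in nothing else. In the acetyl(methyl)amino member, that group is a nitrogen bearing a methyl and an acetyl group, bonded to the pyridine ring through this nitrogen. In the oxazol-2-yl member, it is a five-membered ring of one oxygen, one nitrogen and three carbons, bonded through the carbon that lies between its oxygen and its nitrogen. Each reactant is a pyridine with an azide chain on C8, the ring carbon next to the ring nitrogen N4. The chain runs from N1 through N3 to its terminal atom N6. In both reactions one new bond forms, N4-N6, and none breaks as drawn. C8-N1 gains double-bond character. The changed group stands on a ring carbon that is neither a reacting atom nor next to one: it lies across the ring from C8, and one ring carbon separates it from N4. Each product is a fused bicycle, in which a five-membered ring of four nitrogens and one carbon shares an edge with the six-membered ring that carries the changed group.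

Both members' barriers are counted from the reactant at its lowest located minimum; electronic energy and the gas phase hold for every barrier here; each structure is the one optimised at B3LYP-D3(BJ)/def2-SVP, whatever the level of its energy; a gap is called only where it is larger than 1.0 kcal/mol.

The acetyl(methyl)amino member comes to a barrier of 22.6 kcal/mol at B3LYP/def2-SVP, the oxazol-2-yl member to one of 21.4 kcal/mol, a gap of 1.2 kcal/mol with the oxazol-2-yl member as the lower.

For the acetyl(methyl)amino member the barrier at B3LYP-D3(BJ)/def2-SVP is 22.3 kcal/mol, for the oxazol-2-yl member it is 20.8 kcal/mol; the gap is 1.5 kcal/mol, and the lower barrier is the oxazol-2-yl member's.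

Between B3LYP/def2-SVP and B3LYP-D3(BJ)/def2-SVP the two barriers move by -0.3 kcal/mol (the acetyl(methyl)amino member) and -0.6 kcal/mol (the oxazol-2-yl member); taken as the oxazol-2-yl member's barrier less the acetyl(methyl)amino member's, the gap is -1.2 kcal/mol at B3LYP/def2-SVP and -1.5 kcal/mol at B3LYP-D3(BJ)/def2-SVP, a move of 0.3 kcal/mol.

Among 424 counted pairs that 368 reactions of the class form, a single barrier moves by a median of 0.6 kcal/mol, the gap of a pair by a median of 0.1 kcal/mol, signs left aside; eight of ten gaps keep within 0.1 kcal/mol; 86 of the pairs have a gap that is called at B3LYP/def2-SVP: at B3LYP-D3(BJ)/def2-SVP the order is kept in 79 of these, turned round in none and too close to call in 7; this pair is among those counted.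

When a further pair of the class is taken up, the gap at B3LYP-D3(BJ)/def2-SVP is usually found within 0.1 kcal/mol of the gap at B3LYP/def2-SVP; a barrier by itself moves by 0.6 kcal/mol in the median, at least twice as far as a gap (0.1 kcal/mol); the 0.1 kcal/mol comes from the spread of the gaps' moves and holds nothing of the error of either level.

For this pair the gap's move is 0.3 kcal/mol: beyond the 0.1 kcal/mol of eight in ten; and the order stands: the lower barrier is the oxazol-2-yl member's at B3LYP/def2-SVP and at B3LYP-D3(BJ)/def2-SVP.

How often such an estimate holds was counted on some computed cases of the class; for further cases it may hold less often.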